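`CCC/[C:8](=[N:9]\C)[O:6][c:7]1ccccc1>>CCC[C:8]([N:9](C)[c:7]1ccccc1)=[O:6]`

`C/[N:9]=[C:8](\c1cccc(Cl)c1)[O:6][c:7]1ccccc1>>C[N:9]([C:8](c1cccc(Cl)c1)=[O:6])[c:7]1ccccc1`

Each of the two reactions drawn here, read from left to right, is a Chapman rearrangement.

The single change between the two structures is the group on C8: the propyl member carries a straight three-carbon chain there, the 3-chlorophenyl member a benzene ring with a chlorine at its meta position. Everything else in the two starting molecules is drawn alike. Each is an aryl imidate, with C8 double-bonded to N9 and single-bonded to O6. N9 carries a methyl group, and O6 carries a phenyl ring, attached through its ring carbon C7.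

In both reactions that phenyl ring passes from oxygen to nitrogen: the new bond C7-N9 forms and C7-O6 breaks. In the same step O6-C8 rises to a double bond and C8-N9 drops to a single bond.

The varied group is attached directly to C8. Neither bond at C7 that forms or breaks touches C8 itself; O6 and N9, the two atoms that exchange C7, are its direct neighbours. The chlorine of the 3-chlorophenyl member lies further off, on the ring carbon two positions round from the one attached to C8.

The products are amides in which N9 carries the methyl group and the phenyl ring, and C8 is a carbonyl carbon bearing O6. The propyl member ends as a butanamide, the 3-chlorophenyl member as a benzamide with the chlorine still on its ring.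

A barrier means, for both members, the height above the reactant at its lowest located minimum; the geometries come from B3LYP-D3(BJ)/def2-SVP for both levels; no lower barrier is named where the two lie within 1.0 kcal/mol; the kind of energy and the medium stay the same throughout: electronic energy, in the gas phase.

The propyl member comes to a barrier of 39.5 kcal/mol at B3LYP/def2-SVP, the 3-chlorophenyl member to one of 39.6 kcal/mol; the gap, 0.1 kcal/mol, is too close to call.

At B3LYP-D3(BJ)/def2-SVP the barrier is 40.9 kcal/mol for the propyl member and 39.8 kcal/mol for the 3-chlorophenyl member: the 3-chlorophenyl member has the lower one, by 1.1 kcal/mol.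

Between B3LYP/def2-SVP and B3LYP-D3(BJ)/def2-SVP the two barriers move by +1.4 kcal/mol (the propyl member) and +0.2 kcal/mol (the 3-chlorophenyl member); taken as the 3-chlorophenyl member's barrier less the propyl member's, the gap is +0.1 kcal/mol at B3LYP/def2-SVP and -1.1 kcal/mol at B3LYP-D3(BJ)/def2-SVP, a move of 1.2 kcal/mol.

Over 178 counted pairs, made of 132 reactions of this class, the same change of level moves a barrier by 0.2 kcal/mol in the median and a pair's gap by 0.2 kcal/mol, sizes without sign; eight of ten gaps move by 0.8 kcal/mol or less; where the gap is called at B3LYP/def2-SVP, in 94 pairs, the order holds at B3LYP-D3(BJ)/def2-SVP in 86, turns in none and is too close to call in 8; the count holds this pair too.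

Turning to a further pair of the class, what the gap is at B3LYP/def2-SVP serves as the estimate at B3LYP-D3(BJ)/def2-SVP, and 0.8 kcal/mol is what eight of ten keep within; a barrier by itself moves by 0.2 kcal/mol in the median, no further than a gap (0.2 kcal/mol); these numbers are on the change of level alone, not on how true either level is.

With 1.2 kcal/mol, the move of this pair's gap lies beyond the 0.8 kcal/mol that eight of ten keep; too close to call at B3LYP/def2-SVP, the pair's order is called at B3LYP-D3(BJ)/def2-SVP: the 3-chlorophenyl member has the lower barrier.

How often such an estimate holds was counted on some computed cases of the class; for further cases it may hold less often.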